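Student: How close can one come to the transition state of this cyano shift by looking at the drawn structures alone?

Let us begin with what the forecaster could see, and what was hidden. It had the reactant `C=[C:9]([C:3]#N)[N:7]=[C:6]=O` and the product `C=[C:9]=[N:7][C:6](=O)[C:3]#N`, the list of bonds that change, the method and the medium. It had no geometry, no energy and no bond order from the calculation.

What do the drawings say? The cyano carbon C3 sits on the vinyl carbon C9 in the reactant and on the isocyanate carbon C6 in the product. The nitrogen N7 joins C9 and C6 throughout. So C9-C3 breaks and C6-C3 forms, and the reacting atoms C3, C9, N7 and C6 close a ring of four atoms at the saddle point.

From here the forecaster reasoned toward a barrier. It thought that the cyano group should migrate readily, bridging both termini with its linear pi system. It reasoned that C3 could carry some negative charge while the frame carries positive charge, and that an electrophilic C6 should help the attack. Against this, the forecaster argued that a four-centre shift would have to pass through a demanding arrangement with one group partly bonded to two atoms. The barrier it expected was one that would call for strong heating.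

On the look of the saddle point, the forecaster judged that the product should lie above the reactant, and that this would push the transition state toward the product side. It also reasoned that a bridging cyano group should sit almost symmetrically between its two carbons. It therefore expected two partial bonds of nearly equal length, with C6-C3 slightly the shorter, and a central transition state.

Now to the calculation, starting with geometry. In the reactant minimum the bond that has to go appears as C9-C3 measuring 1.44 Å at the reactant end of the path. The optimised saddle point has C9-C3 measuring 1.85 Å at the transition state. On this breaking bond: the forecast of 2.05 Å for C9-C3 came out 0.20 Å too long. The other partial bond of the four-membered ring shows up as C6-C3 measuring 1.81 Å, and at the far side one finds C6-C3 measuring 1.47 Å at the product end of the path. The blind forecast of 2.00 Å for C6-C3 at the transition state came out 0.19 Å too long.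

How far have the two bonds come at that point? A word on definitions: the bond orders are of Wiberg's kind, in the IAO basis and the charges are IAO charges, at B3LYP-D3(BJ)/def2-SVP. The migrating carbon is tied to its two partners by a bond order of 0.52 for C6-C3 at the transition state and a bond order of 0.48 for C9-C3. In terms of progress, the two forming and breaking bonds have made 54% of their change in bond order on average. As for where that places the saddle point along the path, the blind forecast that the transition state would be central holds: the transition state is central.

The vibration that carries the molecule over the top is a single imaginary frequency of 935i cm-1, and the path has a single stage.

What remains is the height of the climb. The convention comes before the number: unless something else is named, an energy here is an electronic energy at ωB97M-V/def2-TZVP on geometries from B3LYP-D3(BJ)/def2-SVP in the gas phase, and a barrier is counted from the minimum at the reactant end of the path. The end points are separated by a 28.2 kcal/mol reaction energy in electronic energy between the minima at the two ends of the path at ωB97M-V/def2-TZVP//B3LYP-D3(BJ)/def2-SVP in the gas phase. For the climb itself the calculation finds a barrier in electronic energy above the minimum at the reactant end of the path at ωB97M-V/def2-TZVP//B3LYP-D3(BJ)/def2-SVP in the gas phase that comes to 83.4 kcal/mol. Regarding that height, the blind forecast of 44.0 kcal/mol for the barrier in electronic energy above the minimum at the reactant end of the path at ωB97M-V/def2-TZVP//B3LYP-D3(BJ)/def2-SVP in the gas phase came out 39.4 kcal/mol too low.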